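In `C[C:2](=[CH2:7])[N-:1][N+:5]#[C:6]c1ccc(Cl)cc1>>C[C:2]1=[N:1][N:5]=[C:6](c2ccc(Cl)cc2)[CH2:7]1`, the one bond that has to be made is C6-C7, and the bonds that have to give way are the triple bond C6-N5 and the double bond C2-C7, each of which stays as a bond between the same two atoms. The step drawn here, read from left to right, is a 1,5-electrocyclisation of an N-vinyl nitrile imine. The reactant is an open chain that runs from the methylene end C7 through C2, N1 and N5 to C6, and it carries two formal charges, negative on N1 and positive on N5. The product is an uncharged five-membered ring built from these same five atoms. C6-C7 is the new bond, and it joins the two ends of the chain. The double bond C2-C7 drops to a single bond, and C7 stays a methylene group, now in the ring. The triple bond C6-N5 becomes a double bond. N1-C2, drawn single in the reactant, rises to a double bond. C6, one end of the new bond, carries a para-chlorophenyl group, and C7, the other end, carries two hydrogens. C2, the neighbour of C7 in the chain, carries a methyl group. The class is one in which one molecule becomes another; energies, geometries and harmonic frequencies alike come from B3LYP-D3(BJ)/def2-SVP, gas phase; a reaction energy here is the product side's energy less the reactant side's, taken between the reactant and the product, each at its lowest located minimum. This step has an electronic reaction energy of -40.8 kcal/mol; with zero-point energy it stands at -39.3 kcal/mol: a correction of +1.5 kcal/mol. Every vibration keeps some energy even at absolute zero, its zero-point energy; as many molecules leave as entered, and what changes is how stiff the vibrations are. For the 14,077 computed steps of whatever class in which one molecule becomes another, the largest with 26 non-hydrogen atoms, the median correction is 0.0 kcal/mol, four in five from -0.9 kcal/mol to +1.8 kcal/mol; a step of an unknown class can go by its electronic reaction energy alone, give or take 1.8 kcal/mol. +1.5 kcal/mol is the median correction of 133 counted steps of this one class; four in five of them lie from +1.2 kcal/mol to +1.7 kcal/mol; this step's own correction lies inside that range. Knowing the class sharpens the estimate: add 1.5 kcal/mol to the electronic reaction energy of a further step to reach the one with zero-point energy, margin 0.3 kcal/mol (how far that range reaches from its median); a margin here is on the correction alone, not on the reaction energy's own accuracy. On this step the coarser rule adds nothing: -40.8 kcal/mol against -39.3 kcal/mol computed, 1.5 kcal/mol apart, inside the coarser rule's margin of 1.8 kcal/mol. The class's rule on this step: -40.8 kcal/mol plus 1.5 kcal/mol gives -39.3 kcal/mol, which is the computed value to the tenth; on this step the class's rule is the closer of the two. This step's electronic reaction energy is better taken from ωB97M-V/def2-TZVP, which on the same geometries gives -52.2 kcal/mol.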